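`C[N+:2]([B-:8](F)(F)[CH2:3][C:6](c1c(F)c(F)c(F)c(F)c1F)=[CH2:7])=[CH2:4]>>C[N:2]([B:8](F)F)[CH2:4][CH2:7][C:6](c1c(F)c(F)c(F)c(F)c1F)=[CH2:3]`

`C[N+:2]([B-:8](F)(F)[CH2:3][C:6](c1ccco1)=[CH2:7])=[CH2:4]>>C[N:2]([B:8](F)F)[CH2:4][CH2:7][C:6](c1ccco1)=[CH2:3]`

The two reactions drawn here belong to one class: read from left to right, each is a transfer of the allyl group from boron to the imine carbon within the adduct of an allylborane with an imine, over a ring of six, giving an aminoborane.

The pentafluorophenyl member and the 2-furyl member start from the same core. Nitrogen N2 carries a methyl group, a double bond to the methylene carbon C4 and a single bond to boron B8, and it bears a positive formal charge. B8 bears a negative formal charge and holds two fluorine atoms and the methylene carbon C3. C3 is joined to C6, and C6 has a double bond to the terminal methylene carbon C7. In both reactions the new bond C7-C4 forms and C3-B8 breaks. In the same step C7-C6 drops to a single bond, C6-C3 rises to a double bond and N2-C4 drops to a single bond.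

The one group that is changed stands on C6. In the pentafluorophenyl member it is a benzene ring with five fluorine atoms, bonded through its sixth ring carbon. In the 2-furyl member it is a furan ring, a ring of five atoms with one oxygen, bonded through a carbon next to that oxygen. C6 belongs to the ring of reacting atoms and lies between C3 and C7, the atoms that lose and gain a bond. The products carry no formal charges: N2 holds its methyl group, C4 and B8, B8 holds two fluorine atoms, and a chain through C4 and C7 reaches C6, which bears the group and a double bond to C3.

One set of geometries, from the gas phase, serves both media; which barrier is the lower is said only for gaps over 1.0 kcal/mol; all barriers here are electronic energies from one level, B3LYP-D3(BJ)/def2-SVP; both members' barriers are counted from the reactant at its lowest located minimum. For the pentafluorophenyl member the barrier in the gas phase is 7.1 kcal/mol, for the 2-furyl member it is 3.3 kcal/mol: the 2-furyl member has the lower barrier, by 3.8 kcal/mol. In a conductor-like polarizable continuum model of toluene the barrier is 8.3 kcal/mol for the pentafluorophenyl member and 4.1 kcal/mol for the 2-furyl member; the gap is 4.2 kcal/mol, and the lower barrier is the 2-furyl member's. The barriers move by +1.2 kcal/mol for the pentafluorophenyl member and by +0.8 kcal/mol for the 2-furyl member between the gas phase and the conductor-like model of toluene; the gap between the two, counted as the 2-furyl member's barrier less the pentafluorophenyl member's, changes from -3.8 kcal/mol to -4.2 kcal/mol, by 0.4 kcal/mol. Across 182 counted pairs of 134 reactions in this class, by size, the median move is 1.1 kcal/mol for a barrier and 0.3 kcal/mol for a gap, and eight gaps of ten move by 0.6 kcal/mol or less; 117 of the pairs have a gap that is called in the gas phase: in the conductor-like model of toluene the order is kept in 110 of these, turned round in none and too close to call in 7; this pair is one of those counted. Where a further pair of the class comes in, take the gap in the gas phase as the estimate of the gap in the conductor-like model of toluene, usually to within 0.6 kcal/mol; a barrier by itself moves by 1.1 kcal/mol in the median, at least twice as far as a gap (0.3 kcal/mol); none of these numbers says how accurate the continuum model is. The gap of this pair moves by 0.4 kcal/mol, which lies within the 0.6 kcal/mol that covers eight cases of ten; the 2-furyl member has the lower barrier in the gas phase and in the conductor-like model of toluene alike: the order holds.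

How often such an estimate holds was counted on some computed cases of the class; for further cases it may hold less often.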